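In `[C-:7]#[O+:8].N[N:5](N)[CH:2]=O>>N[N:5](N)[C:7](=[O:8])[CH:2]=O`, C7-C2 and N5-C7 have to be made and N5-C2 has to be broken. A class here gathers steps in which the same bonds change; in this step a carbon-carbon bond forms, a carbon-nitrogen bond forms, a carbon-nitrogen bond breaks and a carbon-oxygen triple bond becomes a double bond; its fellow members are steps that start from two molecules, from a public data set, recomputed here. The class takes in which changing bonds share an atom and leaves out all else in a structure; in size the members go up to 10 non-hydrogen atoms. The small partner is carbon monoxide, a two-atom molecule drawn with a triple bond between C7 and O8, a formal negative charge on C7 and a formal positive charge on O8. The other partner has a formyl group on a nitrogen: C2 carries one hydrogen and a doubly bonded oxygen, and its third bond runs to N5. N5 carries two amino groups as well as C2, and each amino nitrogen has two hydrogens. Neither reactant contains a ring. The changing connections meet among C2, N5 and C7: C7 has to attach to both atoms that N5-C2 joins in the reactant. At the saddle point three of the four labelled atoms form a ring, and the fourth lies outside it. In the product, two molecules have become one, with C7 newly placed between N5 and C2. N5 now bears C7 and its two amino groups. C7 bears N5, C2 and O8 as a carbonyl oxygen, with the formal charges gone. C2 now bears C7, its hydrogen and its oxygen. Gas phase, electronic energies, barriers from the separated molecules; the geometries come from B3LYP-D3(BJ)/def2-SVP. Between B3LYP-D3(BJ)/def2-SVP and ωB97M-V/def2-TZVP this step's barrier moves by +7.4 kcal/mol: from 50.2 kcal/mol to 57.6 kcal/mol. That move has a median of +8.7 kcal/mol in its class (68 steps computed alike) and runs from +6.4 kcal/mol to +11.5 kcal/mol in eight of ten: this step lies inside that span. Take the barrier at B3LYP-D3(BJ)/def2-SVP of a next step computed alike and add the median of its class; the barrier at ωB97M-V/def2-TZVP should lie within 2.8 kcal/mol of that: of the steps counted, eight of ten or more bear that out. Taken as it is, this step's barrier at B3LYP-D3(BJ)/def2-SVP misses the one at ωB97M-V/def2-TZVP by 7.4 kcal/mol; the class's median added gives a sum of 58.9 kcal/mol, 1.3 kcal/mol away: within the allowance. The 68 steps counted include this step.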